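Take the four-membered ring in `O=[C:4]1[CH:7]=[C:5](C(F)(F)F)[C@@H:8]1c1cccnc1` and walk round it with me. C4 carries the carbonyl oxygen. Next to it stands C7, which bears one hydrogen and is double-bonded to C5. C5 holds the trifluoromethyl group. C8 completes the circle: it bears one hydrogen and the pyridyl group, and it is bonded to both C5 and C4. What sits at the two ends of the C4-C8 bond, then? You have a carbonyl carbon on one side and, on the other, the carbon that holds the pyridyl group.

Now read the reaction: `O=[C:4]1[CH:7]=[C:5](C(F)(F)F)[C@@H:8]1c1cccnc1>>O=[C:4]=[CH:7]/[C:5](C(F)(F)F)=[CH:8]/c1cccnc1`. Which bonds change? C4-C8 breaks. C4-C7 rises to a double bond. C5-C8 rises to a double bond, and C7-C5 drops to a single bond. The open chain ends in a ketene, with C4 still carrying its oxygen.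

Where, then, is the fork? Both paths start from the same reactant and make the same bond changes. They part at the new C5-C8 double bond. In the Z-alkene, `O=[C:4]=[CH:7]/[C:5](=[CH:8]/c1cccnc1)C(F)(F)F`, the pyridyl group stands trans to C7 and cis to the trifluoromethyl group. In the E-alkene, `O=[C:4]=[CH:7]/[C:5](=[CH:8]\c1cccnc1)C(F)(F)F`, the pyridyl group stands cis to C7.

What would you predict from the drawings alone? The forecaster pictured a conrotatory ring opening, with the two paths differing in the sense of rotation at C8. It reasoned that the Z-alkene path would swing the pyridyl group outward and the hydrogen inward, while the E-alkene path would swing the pyridyl group inward. The forecaster argued that a hydrogen would tolerate the inward position easily, but that an aryl ring would not. An aryl ring would suffer there because of its size, and its pi system should repel the electron density of the breaking bond. The forecaster judged that the trifluoromethyl group would matter on the product side more than at the transition state. The forecaster expected that the Z-alkene path would have the lower barrier, and it guessed a size for the gap as well.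

Now for the calculation, and its terms come with it: the level is ωB97M-V/def2-TZVP//B3LYP-D3(BJ)/def2-SVP in the gas phase and the energies are given in electronic energy, unless something else is named; a barrier is counted from the reactant at its lowest located minimum. The blind forecast that the Z-alkene path would have the lower barrier holds: the barrier in electronic energy above the reactant at its lowest located minimum at ωB97M-V/def2-TZVP//B3LYP-D3(BJ)/def2-SVP in the gas phase on the Z-alkene path, 24.6 kcal/mol, is lower than that on the E-alkene path, 29.0 kcal/mol. On the size of the gap, the blind forecast of 3.0 kcal/mol for the gap by which the Z-alkene path would lie below the other, both barriers taken in electronic energy above the reactant at its lowest located minimum at ωB97M-V/def2-TZVP//B3LYP-D3(BJ)/def2-SVP in the gas phase, came out 1.4 kcal/mol too small, which counts as a hit. With both barriers in front of you, the barrier in electronic energy above the reactant at its lowest located minimum at ωB97M-V/def2-TZVP//B3LYP-D3(BJ)/def2-SVP in the gas phase of the E-alkene path lies 4.4 kcal/mol above that of the Z-alkene path, and the Z-alkene path is favoured over the E-alkene path, of the paths computed.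

Turn now to the saddle points themselves, where charges are IAO charges and bond orders are Wiberg bond orders in the IAO basis, at B3LYP-D3(BJ)/def2-SVP. Where along the path do they stand? The transition state is central in both paths. Take the two atoms of the breaking bond in turn. The calculation has C4 with a charge of 0.40 e at the Z-alkene transition state and C4 with a charge of 0.42 e at the E-alkene transition state. At the other end of that bond, the charge on C8 at the Z-alkene transition state, -0.21 e, and that at the E-alkene transition state, -0.22 e, are about the same.

And the two products? The reaction energy in electronic energy between the separate, relaxed molecules of the two sides at ωB97M-V/def2-TZVP//B3LYP-D3(BJ)/def2-SVP in the gas phase on the E-alkene path, -5.9 kcal/mol, is lower than that on the Z-alkene path, -2.3 kcal/mol. Here is one last pair of barriers for you to set beside the first: the barrier in electronic energy above the reactant at its lowest located minimum at B3LYP-D3(BJ)/def2-SVP in the gas phase on the Z-alkene path, 19.6 kcal/mol, is lower than that on the E-alkene path, 25.1 kcal/mol.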